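`FC(F)(F)[C:8]#[N+:9][S-:4].C[C:7](C)=[N:3]CC#N>>C[C:7]1(C)[S:4][N:9]=[C:8](C(F)(F)F)[N:3]1CC#N` and `[CH:8]#[N+:9][S-:4].C[C:7](C)=[N:3]CC#N>>C[C:7]1(C)[S:4][N:9]=[CH:8][N:3]1CC#N`.

The two reactions shown share their class: either one, taken from left to right as drawn, is a 1,3-dipolar cycloaddition of a nitrile sulfide to an imine.

The single change between the two structures is the group on C8: the trifluoromethyl member carries a trifluoromethyl group there, and the hydrogen member carries a hydrogen atom. On the left-hand side of each reaction stand two separate molecules. One is a nitrile sulfide, a chain of C8, N9 and S4 with a triple bond between C8 and N9, a formal positive charge on N9 and a formal negative charge on S4. The other is an imine in which N3 is double-bonded to C7; C7 carries two methyl groups and N3 carries a cyanomethyl group. On the right-hand side of each reaction stands one molecule with a five-membered ring. Its ring atoms are joined in the line C7, S4, N9, C8, N3 and back to C7. The new bonds are C8-N3 and S4-C7, and both sides of the drawing keep every atom connection of the left-hand side. C8-N9 drops to a double bond, N3-C7 drops to a single bond, and the formal charges on N9 and S4 are gone. The varied group sits directly on C8, an atom whose bonds change, on both sides of each reaction.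

Neither the kind of energy nor the medium changes: each number is an electronic reaction energy in the gas phase; which member has the lower, that is the more negative, reaction energy is said only for differences above 1.0 kcal/mol; both reaction energies are defined alike: the difference between the separate, relaxed molecules of the two sides, with the left-hand side subtracted; reactants and products keep the structures optimised at B3LYP-D3(BJ)/def2-SVP, at whichever level their energy is computed.

The trifluoromethyl member has a reaction energy of -38.4 kcal/mol at B3LYP/def2-SVP, the hydrogen member one of -35.3 kcal/mol; the two differ by 3.1 kcal/mol, with the trifluoromethyl member the lower.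

At B3LYP-D3(BJ)/def2-SVP the reaction energy of the trifluoromethyl member is -48.6 kcal/mol and that of the hydrogen member -43.4 kcal/mol: the trifluoromethyl member is lower in reaction energy by 5.2 kcal/mol.

Run the hydrogen member's reaction forwards and the trifluoromethyl member's backwards, on paper: the energy of that exchange is the hydrogen member's reaction energy less the trifluoromethyl member's.

Between B3LYP/def2-SVP and B3LYP-D3(BJ)/def2-SVP the shifts in reaction energy are -10.2 kcal/mol for the trifluoromethyl member, -8.1 kcal/mol for the hydrogen member; the difference reads +3.1 kcal/mol at B3LYP/def2-SVP and +5.2 kcal/mol at B3LYP-D3(BJ)/def2-SVP and so changes by 2.1 kcal/mol.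

From 56 reactions of this class 67 pairs were formed and counted: the median shift of a reaction energy is 9.8 kcal/mol in size, the median change of a difference 1.6 kcal/mol; eight in ten differences change by 2.1 kcal/mol or less; a lower member is named at B3LYP/def2-SVP in 47 pairs; at B3LYP-D3(BJ)/def2-SVP that member stays lower in 39, gives way in 1, and the call is too close in 7; this pair was itself counted.

For a pair of the class that was not counted, take the difference at B3LYP-D3(BJ)/def2-SVP to be its value at B3LYP/def2-SVP: within 2.1 kcal/mol of that value eight times out of ten; of the 47 ranked pairs the ranking survives in 39; for a single reaction energy the median shift is 9.8 kcal/mol, two times the difference's 1.6 kcal/mol or more; agreement between the two settings is counted; the accuracy of either level is a separate matter.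

The rule, applied to this pair, misses by 2.1 kcal/mol, within the 2.1 kcal/mol allowed; and the trifluoromethyl member keeps the lower reaction energy from B3LYP/def2-SVP to B3LYP-D3(BJ)/def2-SVP.

How often such an estimate holds was counted on some computed cases of the class; for further cases it may hold less often.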